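I start with what is drawn: `[CH2:6]=[O+:9][O-:5].Fc1cccc([CH:2]=[CH2:4])c1>>Fc1cccc([C@H:2]2[O:5][O:9][CH2:6][CH2:4]2)c1`. On the left molecule, C6 is a methylene end, double-bonded to O9. O9 carries the formal plus charge. O5 is the terminal oxygen, bonded to O9, and it carries the formal minus charge. Only hydrogens sit on C6. On the right molecule, C2 and C4 make up the vinyl group. C4 is a bare methylene end. C2 bears one hydrogen and the aromatic ring, and that ring has a fluorine meta to the vinyl group. So the aryl group sits directly on one reacting carbon.

The step drawn here, read from left to right, is a 1,3-dipolar cycloaddition of a carbonyl oxide to an alkene.

Partner A is `[CH2:6]=[O+:9][O-:5]`, which bears O5, C6 and O9, and partner B is `[CH2:4]=[CH:2]c1cccc(F)c1`, which bears C2 and C4.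

Now I commit to the bond list. Two bonds form: C6-C4 and O5-C2. C6-O9 drops to a single bond. C4-C2 drops to a single bond as well. The product holds a five-membered ring with an oxygen-oxygen link in it, and the aryl group stays on that ring.

What should one expect from these structures alone? The forecaster reasoned that a very reactive dipole should add to a conjugated alkene over a low barrier. The forecaster expected C6-C4 to be further along than O5-C2 at the transition state. It reasoned that C6 should carry the larger acceptor coefficient and that C4 should be the best donor site of the alkene. It also reasoned that the aryl ring should stabilize positive character on C2 and that O5-C2 should therefore stay long. The forecaster expected a short carbon-carbon distance and a long oxygen-carbon distance.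

That is the expectation. I move on to the saddle point, which has a single imaginary frequency of 124i cm-1. How long are the forming bonds there? The optimised structure has lengths of 2.50 Å for C6-C4 and 2.57 Å for O5-C2 at the transition state. On the carbon-carbon distance, the forecast of 2.20 Å for C6-C4 was 0.30 Å too short. The forecast of 2.50 Å for O5-C2 was 0.07 Å too short, which counts as a hit. At the other end of the path stand C6-C4 at 1.54 Å at the product end of the path and O5-C2 at 1.43 Å.

How far has each bond come? I need a definition first: bond orders are Wiberg bond orders in the IAO basis and charges are IAO charges, at B3LYP-D3(BJ)/def2-SVP. The saddle point holds C6-C4 with a bond order of 0.18 at the transition state and O5-C2 with a bond order of 0.12. The two drawn double bonds stand at C6-O9 with a bond order of 1.46 and C4-C2 with a bond order of 1.72. On average the two forming bonds stand at 14% of their change in bond order. The saddle point is early. The blind forecast that C6-C4 would be further along than O5-C2 at the transition state has the numbers leaning its way: they put C6-C4 ahead, though not by enough on every measure for a firm call.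

Which partner gives electrons? Partner B has given up 0.06 e of charge at the transition state, and partner A has taken up 0.06 e of charge at the transition state. The orbitals point the same way: the gap from the HOMO of partner B to the LUMO of partner A at B3LYP-D3(BJ)/def2-SVP, 3.9 eV, is smaller than the gap from the HOMO of partner A to the LUMO of partner B at B3LYP-D3(BJ)/def2-SVP, 5.3 eV.

Now I turn to the energies. For these, energies are given in electronic energy at ωB97M-V/def2-TZVP//B3LYP-D3(BJ)/def2-SVP in the gas phase, unless something else is named, and a barrier is counted from the separated molecules. How high is the barrier? The calculation gives a barrier of -4.8 kcal/mol in electronic energy above the separated molecules at ωB97M-V/def2-TZVP//B3LYP-D3(BJ)/def2-SVP in the gas phase. Beside it stands a barrier of 1.9 kcal/mol in electronic energy above the complex of the two partners at ωB97M-V/def2-TZVP//B3LYP-D3(BJ)/def2-SVP in the gas phase.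

Counted from the separated molecules this barrier is negative: the two first bind to a complex 6.7 kcal/mol below them, and the saddle point still lies below where they started.

Concerning the height of the climb, the blind forecast of 5.5 kcal/mol for the barrier in electronic energy above the separated molecules at ωB97M-V/def2-TZVP//B3LYP-D3(BJ)/def2-SVP in the gas phase was 10.3 kcal/mol too high.

What does it cost to bend each partner into shape? The electronic distortion energy of partner B at B3LYP-D3(BJ)/def2-SVP in the gas phase, 0.8 kcal/mol, is smaller than that of partner A, 2.1 kcal/mol. Set against that cost stands an electronic interaction energy of -10.3 kcal/mol between the two distorted partners at the transition state at B3LYP-D3(BJ)/def2-SVP in the gas phase. Where does the step end? It ends with a -70.3 kcal/mol reaction energy in electronic energy between the separate, relaxed molecules of the two sides at ωB97M-V/def2-TZVP//B3LYP-D3(BJ)/def2-SVP in the gas phase.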